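In `C[C:2](=[O:8])[N:9](C1OCCO1)[Si:4](C)(C)C>>C/[C:2]([O:8][Si:4](C)(C)C)=[N:9]\C1OCCO1`, one bond has to be made, Si4-O8, and one has to be broken, Si4-N9. As drawn, from left to right, this step is a 1,3-shift of a silyl group from nitrogen to oxygen. The reactant, `C[C:2](=[O:8])[N:9](C1OCCO1)[Si:4](C)(C)C`, is an amide of acetic acid whose nitrogen carries no hydrogen. C2 is the carbonyl carbon: it holds a methyl group, a double bond to O8 and a single bond to N9. O8 is bonded to C2 alone. N9 has three neighbours: C2, Si4 and a carbon of a five-membered ring, the one that lies between the ring's two oxygen atoms. The remaining two ring atoms are methylene groups, and none of the ring's bonds changes in this step. Si4 bears three methyl groups besides N9, and all three stay on silicon. The three atoms N9, C2 and O8 form a chain, with Si4 on its nitrogen end in the reactant. Both molecules are neutral as drawn, and they are isomers of each other. Two other bonds change in the same step: N9-C2 rises to a double bond, and C2-O8 drops to a single bond. The product, `C/[C:2](=[N:9]\C1OCCO1)[O:8][Si:4](C)(C)C`, is a silyl imidate. New in it are the Si4-O8 bond, which leaves O8 bearing C2 and Si4, and the double bond between C2 and N9, which leaves N9 bearing C2 and the ring carbon. On geometries from B3LYP-D3(BJ)/def2-SVP throughout: electronic energies in the gas phase, with barriers from the reactant at its lowest located minimum. 18.6 kcal/mol at M06-2X/def2-TZVP, 17.0 kcal/mol at ωB97M-V/def2-TZVP: this step's barrier moves by -1.6 kcal/mol between the two. For that change the class's median is -1.3 kcal/mol over 92 steps computed alike; eight of ten lie between -1.7 kcal/mol and -0.8 kcal/mol; this step lies inside that span. In eight of ten or more of these steps the class's median, added to the barrier at M06-2X/def2-TZVP, gave the barrier at ωB97M-V/def2-TZVP to within 0.5 kcal/mol: on a next step of the class computed alike allow for that much. On this step itself 18.6 kcal/mol with the median added gives 17.3 kcal/mol, 0.3 kcal/mol from the 17.0 kcal/mol at ωB97M-V/def2-TZVP: within that allowance; with nothing added the two barriers lie 1.6 kcal/mol apart; this step is one of the 92 steps counted.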